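`[F:6][C:9][F:5].CC(C)(c1cc(F)cc(F)c1)[C:2]#[CH:3]`

Which bonds have to be made and broken here, with C9-C3 and C9-C2 as the ones to make? Read the answer off the reaction as drawn: `[F:6][C:9][F:5].CC(C)(c1cc(F)cc(F)c1)[C:2]#[CH:3]>>CC(C)(c1cc(F)cc(F)c1)[C:2]1=[CH:3][C@:9]1([F:6])[F:5]`. As drawn, from left to right, this step is an addition of a singlet carbene to an alkyne (a cyclopropene forms).

Start with the molecule that holds C9. What is in it? Three atoms in all: C9 carries F5 and F6 and nothing else, with no hydrogen on it and no formal charge. Now the other molecule. What do you find at its reacting atoms? It is a terminal alkyne: C3 bears one hydrogen, and C2 bears a carbon that has no hydrogen of its own. That carbon holds two methyl groups and a benzene ring, and the ring carries two fluorine atoms, each meta to the point of attachment. Neither C2 nor C3 carries a fluorine.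

Now go through the changes one at a time. C9-C3 forms, a new bond. C9-C2 forms, a new bond, in the same step. C3-C2 is drawn as a triple bond on the left and as a double bond on the right. Does any drawn bond break? None does: every atom on the left stands on the right, and the methyl groups and the benzene ring appear unchanged on both sides.

What is new in the product? A three-membered ring of C2, C3 and C9, with its double bond between C2 and C3. C9 is now a ring carbon bearing F5 and F6, C3 keeps its hydrogen, and C2 keeps its substituent.

Electronic energies in the gas phase, barriers from the separated molecules; both levels on geometries from B3LYP-D3(BJ)/def2-SVP. -4.4 kcal/mol: by so much this step's barrier moves from B3LYP/def2-SVP, 10.2 kcal/mol, to B3LYP-D3(BJ)/def2-SVP, 5.8 kcal/mol. The 30 steps of its class computed alike show -4.9 kcal/mol in the median for that change, eight of ten between -5.3 kcal/mol and -4.3 kcal/mol: this step lies inside that span. The barrier at B3LYP/def2-SVP with the class's median added came within 0.6 kcal/mol of the barrier at B3LYP-D3(BJ)/def2-SVP in eight of ten or more of these steps: allow for as much on a next step of the class. For this step too the sum came within the allowance: 5.3 kcal/mol, 0.5 kcal/mol from its barrier at B3LYP-D3(BJ)/def2-SVP; taken as it is, the barrier at B3LYP/def2-SVP misses that at B3LYP-D3(BJ)/def2-SVP by 4.4 kcal/mol; this step is itself among the 30 steps counted.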